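`[Pd+:5]([c:3]1c(c(ccc1)COc1c(C(=O)Nc2cnccc2)cccc1)C)(<-[OH:1][B-:4](O)([c:6]1cccs1)O)<-[P:2](C(C)(C)C)(C(C)(C)C)C(C)(C)C`

Pd5-C3 and Pd5-P2 hold on both sides of this step, and O1 stays attached to Pd5 and to B4 throughout. We put the step on the board: `[Pd+:5]([c:3]1c(c(ccc1)COc1c(C(=O)Nc2cnccc2)cccc1)C)(<-[OH:1][B-:4](O)([c:6]1cccs1)O)<-[P:2](C(C)(C)C)(C(C)(C)C)C(C)(C)C>>[Pd:5](<-[OH:1][B:4](O)O)(<-[P:2](C(C)(C)C)(C(C)(C)C)C(C)(C)C)([c:6]1sccc1)[c:3]1cccc(c1C)COc1c(C(=O)Nc2cnccc2)cccc1`. As drawn, the step is a transmetalation from boron to palladium. Pd5-C6 forms and C6-B4 breaks. Both energies and geometries were produced by a neural network potential, OrbMol v2. At the start, Pd5 carries a formal positive charge and holds the aryl ring at C3, the phosphorus P2 and the hydroxyl oxygen O1 of the borate. That aryl ring has a methyl group on its ortho carbon, and next to the methyl sits a methylene ether arm leading to a second aryl ring with a pyridyl amide. B4 carries a formal negative charge and holds O1, its other hydroxyl groups and the thienyl ring through C6. P2 belongs to tri-tert-butylphosphine. The drawing leaves it out, but C6 bridges B4 and Pd5 from the start. At the end, both formal charges are gone, the thienyl ring sits on Pd5, and B4 holds only its oxygens.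

The forecaster read Pd5 as a cationic, T-shaped centre with C6 already leaning into the open site, and it concluded that much of the pre-organisation was paid for. It saw the small ring through Pd5, O1, B4 and C6 in place and took the remaining task to be mainly a slide of C6 from boron to the metal. It judged the thienyl carbon electron-rich, the borate a strong carbanion donor and the cationic metal strongly electrophilic, and it therefore expected a low barrier, with some strain from the small ring and the tert-butyl groups eased by the absence of a large ortho group beside C6. It viewed the gas-phase start as an internal ion pair whose charge separation disappears in the step, leaving a neutral organopalladium species with weakly held boric acid on O1, and it called that clearly downhill. It tempered that gain, reasoning that C6 ends opposite a strong phosphine donor and that O1 donates less once boron is neutral. For the saddle point it pictured an early to central structure, with C6 already near its finished distance to palladium and its bond to boron stretched.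

Now we turn to the calculation. The measure is gas-phase electronic energy, from the starting minimum. On this scale the path passes through a saddle point 4.8 kcal/mol above the start. The path was traced from one initial conformer. On the barrier the forecaster named 9.0 kcal/mol, which is 4.2 kcal/mol too high. The profile also carries a return barrier of 13.4 kcal/mol. The second minimum sits 8.6 kcal/mol below the first. On end minus start the forecaster offered -14.0 kcal/mol, which is 5.4 kcal/mol too low. The potential mimics ωB97M-V in def2-TZVPD.

We walk round the metal first. At the saddle point the four atoms on Pd5 pair off, C6 across from P2 and O1 across from C3. The angle P2-Pd5-C6 goes from 174° at the transition state to 179° in the form it reaches. How far along is C6 at the saddle? Pd5-C6 reads 2.10 Å at the saddle, against 2.32 Å in the form it leaves and 2.03 Å in the form it reaches. The guess of 2.22 Å for the forming bond at the saddle point turned out 0.12 Å too long. Next we follow the bond that C6 is leaving. C6-B4 moves from 1.67 Å in the form it leaves to 1.99 Å at the saddle. On the breaking bond at the transition state the forecaster named 1.90 Å, which is 0.09 Å too short. Then we watch B4 itself as it gives up C6. In the form it leaves B4-O1 is 1.53 Å, at the transition state 1.48 Å, in the form it reaches 1.39 Å. The sum of the three oxygen-boron-oxygen angles at B4 goes from 331° in the form it leaves to 344° at the transition state and to 360° in the form it reaches. Last, we check the phosphine. In the form it leaves Pd5-P2 is 2.34 Å, at the saddle point 2.40 Å, in the form it reaches 2.48 Å. Our board holds this single step. The remaining steps of the cycle were not calculated.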